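Start with the drawing: `C1CC1[N+:5](=[CH2:1])[O-:4].C/[N:7]=[CH:3]/CCC#N>>C[N:7]1[O:4][N:5](C2CC2)[CH2:1][C@H:3]1CCC#N`. On the left molecule, N5 carries the three-membered carbon ring, O4 and the methylene end C1; N5 bears the formal plus charge and O4 the formal minus charge. On the other molecule, N7 carries a methyl group, and C3 carries a hydrogen and a chain of two methylene groups ending in the cyano group. Two bonds form, C1-C3 and O4-N7. C1-N5 drops to a single bond, and C3-N7 drops to a single bond. The product `C[N:7]1[O:4][N:5](C2CC2)[CH2:1][C@H:3]1CCC#N` holds a five-membered ring of N7, O4, N5, C1 and C3.

As drawn, from left to right, this step is a 1,3-dipolar cycloaddition of a nitrone to an imine. This way round is one of two ways in which these two partners could add; calculation alone does not settle which way such partners take in an experiment.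

The saddle point, of exo shape, and the minima on both sides were optimised at B3LYP-D3(BJ)/def2-SVP; the other levels in these notes are single points on those geometries. Open questions: how high is the barrier to making C1-C3 and O4-N7, what does going from that level to each of the others do to it, and what sign does the reaction energy take at each level? The setting, unless another is named: electronic energy, B3LYP-D3(BJ)/def2-SVP, the gas phase, with a barrier measured from the separated molecules.

Shifts go down here before the barriers. To begin with, from B3LYP-D3(BJ)/def2-SVP to B3LYP/6-31G(d)//B3LYP-D3(BJ)/def2-SVP the barrier, counted from the separated molecules, rises by 7.4 kcal/mol; both barriers are in electronic energy in the gas phase. Keeping that basis set and changing the method, from B3LYP-D3(BJ)/def2-SVP to M06-2X/6-31G(d)//B3LYP-D3(BJ)/def2-SVP the barrier, counted from the separated molecules, rises by 2.6 kcal/mol; both barriers are in electronic energy in the gas phase. On the basis set of the geometry's own level, from B3LYP-D3(BJ)/def2-SVP to ωB97X-D/def2-SVP//B3LYP-D3(BJ)/def2-SVP the barrier, counted from the separated molecules, rises by 1.5 kcal/mol; both barriers are in electronic energy in the gas phase. Last, with a third basis set, from B3LYP-D3(BJ)/def2-SVP to PBE0-D3(BJ)/def2-TZVP//B3LYP-D3(BJ)/def2-SVP the barrier, counted from the separated molecules, rises by 2.6 kcal/mol; both barriers are in electronic energy in the gas phase.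

Now the barriers themselves, in that same sequence. The starting point for all four shifts is a 14.8 kcal/mol barrier in electronic energy above the separated molecules at B3LYP-D3(BJ)/def2-SVP in the gas phase. The first of the four single points gives a 22.2 kcal/mol barrier in electronic energy above the separated molecules at B3LYP/6-31G(d)//B3LYP-D3(BJ)/def2-SVP in the gas phase. Next in line is a 17.4 kcal/mol barrier in electronic energy above the separated molecules at M06-2X/6-31G(d)//B3LYP-D3(BJ)/def2-SVP in the gas phase. Then comes a 16.3 kcal/mol barrier in electronic energy above the separated molecules at ωB97X-D/def2-SVP//B3LYP-D3(BJ)/def2-SVP in the gas phase. The fourth single point gives a 17.4 kcal/mol barrier in electronic energy above the separated molecules at PBE0-D3(BJ)/def2-TZVP//B3LYP-D3(BJ)/def2-SVP in the gas phase.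

The other end of the step goes in its own paragraph, in the same sequence. The calculation gives the step a reaction energy of 1.3 kcal/mol in electronic energy between the separate, relaxed molecules of the two sides at B3LYP-D3(BJ)/def2-SVP in the gas phase. The first single point carries a reaction energy of 5.9 kcal/mol in electronic energy between the separate, relaxed molecules of the two sides at B3LYP/6-31G(d)//B3LYP-D3(BJ)/def2-SVP in the gas phase. Next stands a reaction energy of -6.8 kcal/mol in electronic energy between the separate, relaxed molecules of the two sides at M06-2X/6-31G(d)//B3LYP-D3(BJ)/def2-SVP in the gas phase. Then comes a reaction energy of -4.7 kcal/mol in electronic energy between the separate, relaxed molecules of the two sides at ωB97X-D/def2-SVP//B3LYP-D3(BJ)/def2-SVP in the gas phase. The notes close with a reaction energy of -1.6 kcal/mol in electronic energy between the separate, relaxed molecules of the two sides at PBE0-D3(BJ)/def2-TZVP//B3LYP-D3(BJ)/def2-SVP in the gas phase.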